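A: Start with the groups in `CS[C:9](=[S:4])[O:3][C@@H:7](C(C)=O)[CH2:8]c1ccccc1>>CS[C:9]([SH:4])=[O:3].CC(=O)/[CH:7]=[CH:8]/c1ccccc1`. C7 carries an acetyl group and the oxygen O3; C8 carries a phenyl ring and H8; C9 carries a methylthio group and the sulfur S4.

B: Which bonds change?

A: H8-S4 forms, while H8-C8 and C7-O3 break. C8-C7 rises to a double bond, O3-C9 rises to a double bond, and C9-S4 drops to a single bond. The transition state is a ring of six atoms, s-cis.

A: The step drawn here, read from left to right, is a Chugaev elimination.

B: What would one expect from the structures alone?

A: The forecaster reasoned that the phenyl ring on C8 would make H8 easier to remove. The forecaster thought that the breaking C7-O3 bond would leave a little positive character on C7. It expected the acetyl group there to raise the barrier somewhat and to offset part of the help from the phenyl ring. It expected the s-cis arrangement to make conjugation with the acetyl group available and to keep the barrier down.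

B: And the overall energy change?

A: The forecaster reasoned that trading a carbon-sulfur double bond for a carbon-oxygen double bond should make the step downhill. It expected the conjugation gained in the product to add to that. It thought the new H8-S4 bond would be weaker than H8-C8 and would limit the gain.

B: How high is the barrier, then?

A: The level is ωB97M-V/def2-TZVP//B3LYP-D3(BJ)/def2-SVP in the gas phase and the energies are given in electronic energy, unless something else is named; a barrier is counted from the reactant at its lowest located minimum. The calculation gives a barrier in electronic energy above the reactant at its lowest located minimum at ωB97M-V/def2-TZVP//B3LYP-D3(BJ)/def2-SVP in the gas phase that comes to 41.9 kcal/mol. The blind forecast of 34.0 kcal/mol for the barrier in electronic energy above the reactant at its lowest located minimum at ωB97M-V/def2-TZVP//B3LYP-D3(BJ)/def2-SVP in the gas phase was 7.9 kcal/mol too low.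

B: That is a bare electronic energy. What do the other kinds of energy give?

A: Next comes a barrier in electronic energy with zero-point energy above the reactant at its lowest located minimum at ωB97M-V/def2-TZVP//B3LYP-D3(BJ)/def2-SVP in the gas phase that comes to 38.3 kcal/mol. The treatment of low modes gives a barrier in free energy (low modes after Grimme, 1 atm) above the reactant at its lowest located minimum at ωB97M-V/def2-TZVP//B3LYP-D3(BJ)/def2-SVP in the gas phase that comes to 38.5 kcal/mol.

B: What is a standard state here?

A: A standard state is the reference concentration to which the free energy of a dissolved species is referred. The treatment of low modes then has a barrier in free energy (low modes after Grimme, 1 M) above the reactant at its lowest located minimum at ωB97M-V/def2-TZVP//B3LYP-D3(BJ)/def2-SVP in the gas phase that comes to 38.5 kcal/mol.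

B: And with the same geometries at other levels?

A: Keeping the structures of the saddle point and of the minima on both sides as B3LYP-D3(BJ)/def2-SVP gave them, the barrier in electronic energy above the reactant at its lowest located minimum in the gas phase is 35.1 kcal/mol at B3LYP-D3(BJ)/def2-SVP, 41.8 kcal/mol at M06-2X/6-311+G(d,p), 43.6 kcal/mol at M06-2X/6-31G(d), 37.2 kcal/mol at PBE0-D3(BJ)/def2-TZVP and 41.9 kcal/mol at ωB97M-V/def2-TZVP.

B: What does a solvent model do?

A: Going from the gas phase to the SMD (solvation model based on density) continuum model of acetonitrile at B3LYP-D3(BJ)/def2-SVP, in electronic energy, lowers the barrier, counted from the reactant at its lowest located minimum, by 1.2 kcal/mol.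

B: Where does the step lead?

A: The path ends with a reaction energy of -0.6 kcal/mol in electronic energy between the minima at the two ends of the path at ωB97M-V/def2-TZVP//B3LYP-D3(BJ)/def2-SVP in the gas phase. The calculation finds a reaction energy of 8.7 kcal/mol in electronic energy between the separate, relaxed molecules of the two sides at ωB97M-V/def2-TZVP//B3LYP-D3(BJ)/def2-SVP in the gas phase. The blind forecast of -9.0 kcal/mol for the reaction energy in electronic energy between the separate, relaxed molecules of the two sides at ωB97M-V/def2-TZVP//B3LYP-D3(BJ)/def2-SVP in the gas phase was 17.7 kcal/mol too low.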